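`C[B:2](C)[CH2:9]/[CH:6]=[CH:5]/c1ccc(C#N)cc1`

Two methyl groups sit on boron B2 and a para-cyanophenyl group sits on C5 in the reaction as drawn: `C[B:2](C)[CH2:9]/[CH:6]=[CH:5]/c1ccc(C#N)cc1>>C[B:2](C)[C@@H:5](c1ccc(C#N)cc1)[CH:6]=[CH2:9]`. As drawn, from left to right, this step is a 1,3-borotropic shift of an allylboron compound. The reactant `C[B:2](C)[CH2:9]/[CH:6]=[CH:5]/c1ccc(C#N)cc1` holds an allyl unit of three carbons, C9, C6 and C5, with boron on its methylene end. B2 is three-coordinate: its substituents are the two methyl groups and C9. C9 carries two hydrogens and is joined to C6 by a single bond. C6 and C5 each carry one hydrogen and are joined by a double bond, drawn trans, with C9 and the aryl group on opposite sides. The aryl ring is bonded directly to C5, so the double bond C6-C5 is conjugated with the ring. The cyano group stands on the ring carbon para to the one bonded to C5. Every atom is formally neutral. Four atoms take part in the change of bonding: B2, C9, C6 and C5. The boron-methyl bonds, the aryl ring and the cyano group stay as drawn on both sides. The bond B2-C9 breaks and a new bond B2-C5 forms in the same step, so boron passes from one end of the allyl unit to the other. C9-C6 rises to a double bond and C6-C5 drops to a single bond. In the product `[CH2:9]=[CH:6][C@@H:5]([B:2](C)C)c1ccc(C#N)cc1`, C6 and C9 form a terminal vinyl group, and C5 bears hydrogen, B2, the aryl group and C6. These are four different substituents, so C5 is a stereocentre, with the configuration as drawn. Geometries from B3LYP-D3(BJ)/def2-SVP; on them electronic energies in the gas phase, barriers from the reactant at its lowest located minimum. Between B3LYP/def2-SVP and B3LYP-D3(BJ)/def2-SVP this step's barrier moves by -2.9 kcal/mol: from 19.1 kcal/mol to 16.2 kcal/mol. Eight of ten of the 47 steps of its class computed alike show a move between -3.0 kcal/mol and -1.5 kcal/mol, with a median of -2.5 kcal/mol: this step lies inside that span. A next step of this class computed alike: its barrier at B3LYP/def2-SVP plus the class's median, give or take 1.0 kcal/mol, is what to expect at B3LYP-D3(BJ)/def2-SVP: it held in eight of ten or more of these steps. Tried on this step: 16.6 kcal/mol expected, 16.2 kcal/mol found at B3LYP-D3(BJ)/def2-SVP: off by 0.4 kcal/mol, inside the allowance.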